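Notes to self on one proton step, drawn as `CC(C)(C)CC[N@@H+:5]([C@H]1CCCC[C@H]1NC(=O)c1ccc(F)cc1)[C@@](C)(Oc1ccccc1)[O-:10].c1ccc[c:3]([nH:6]1)=[O:7]>>c1cc(C(N[C@@H]2CCCC[C@@H]2[N:5](CCC(C)(C)C)[C@@](C)(Oc2ccccc2)[OH:10])=O)ccc1F.[OH:7][c:3]1cccc[n:6]1`.

On seeing these structures the forecaster thought of the pyridone as a two-point shuttle. Reading the drawing myself: in the substrate N5 carries H5, a chain ending in a tert-butyl group, a cyclohexane ring with an amide on the neighbouring ring carbon, and a tetrahedral carbon. That carbon bears a methyl group, a phenoxy group and O10. N5 has the formal positive charge and O10 the formal negative one. The pyridone has H6 on N6, and O7 is double-bonded to C3. O10-H6 and H5-O7 form, while N5-H5 and N6-H6 break. C3-O7 falls to a single bond. In the products N5 and N6 are bare of those two protons. The drawing shows a proton relay via 2-pyridone that turns a zwitterionic tetrahedral adduct into the neutral one.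

Now the forecaster's case. The forecaster reasoned that a bare alkoxide beside an ammonium centre would be very unfavourable. It thought that only the pyridone and the nearby amide would stabilise those charges. Neutralising both charges should release a great deal of energy, even after paying for the less favourable tautomer. The forecaster judged that a step releasing so much energy should have a low barrier. Both protons should sit in short contacts at the outset, so little heavy-atom motion would be needed.

For the geometry, the forecaster argued that O10 would be by far the strongest base present. H6 should therefore be the first proton to move, with N6-H6 clearly stretched. The pyridone would then become anionic in character, and that should raise the basicity of O7 and draw H5 across. H5 should come slightly behind, but it should sit close to O7, nearer than an ordinary contact and short of a formed bond.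

Now for the numbers. A neural network potential named OrbMol v2 produced both energies and geometries. For everything below, the scale is gas-phase electronic energy, from the minimum on the reactant side, save where noted; at the reactant end the molecules lie together as a single complex. Height of the step: the computation gives a 7.2 kcal/mol barrier. The blind forecast of 3.0 kcal/mol for the barrier lay 4.2 kcal/mol too low. Next comes a reaction energy of 0.5 kcal/mol from start to end of the path, with the products together as one complex. At this level, and from complex to complex, the forecast of a large release of energy did not hold. The path was followed from one starting conformer.

On to the geometry. The bond to look at next is N6-H6. The reactant has N6-H6 measuring 1.03 Å in the path's first minimum, and the transition state has an N6-H6 distance of 1.14 Å in the transition structure. The guess of 1.22 Å for N6-H6 proved 0.08 Å too long.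

Then the proton on the other molecule. The reactant has N5-H5 measuring 1.05 Å in the path's first minimum, and the transition state has N5-H5 measuring 1.48 Å at the transition state. N5-H5 at the saddle, 1.48 Å, is longer than N6-H6, 1.14 Å. Over on O10, the transition state has an O10-H6 distance of 1.40 Å at the transition state, and the product has an O10-H6 length of 1.00 Å at the end of the path.

Bond orders give a second look at the same saddle point. GFN2-xTB supplied the Wiberg bond orders. Around H6 the transition state shows O10-H6 with a bond order of 0.27 at the saddle point and N6-H6 with a bond order of 0.61. Around H5 it shows N5-H5 with a bond order of 0.24 and H5-O7 with a bond order of 0.61. The guess that H6 would move first did not hold, as H5 is further across at the saddle. The carbon-oxygen bond of the pyridone comes with O7-C3 with a bond order of 1.28.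

One length remains. The product has H5-O7 measuring 0.99 Å in the path's last minimum, and the transition state has H5-O7 measuring 1.09 Å in the transition state. The forecast of 1.42 Å for H5-O7 came out 0.33 Å too long. The potential imitates ωB97M-V/def2-TZVPD. To match DFT on similar steps, the energy of the saddle point was lowered by three tenths of a kcal/mol.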